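The first thing the forecaster thought of was the acid group on the proline ring. The drawn reaction is `[O:7]=[CH:11]c1c(n(c2c(c1)cccc2)CC#Cc1ccc(cc1)Cl)=O.C1OCC[C:10]([N:9]2[C@H]([C:5](=O)[OH:1])CCC2)=[CH:6]1>>O=c1n(CC#Cc2ccc(Cl)cc2)c2c(cccc2)cc1[C@@H:11]([OH:7])[C@@H:6]1/[C:10](=[N+:9]2\[C@@H](CCC2)[C:5](=O)[O-:1])CCOC1`. In kind, the step is an addition of a proline enamine to an aldehyde. C11-C6 and O7-H1 form, and H1-O1 breaks. C10-C6 becomes single, N9-C10 becomes double and O7-C11 drops to a single bond. In the product N9 carries a positive formal charge and O1 a negative one.

The forecaster reasoned that separated charges would be costly in the gas phase. It concluded that H1 should move in concert with the carbon-carbon bond formation. It argued that an alkoxide would otherwise develop with nothing in the gas phase to stabilise it. It expected O7 to gain electron density and grow more basic during the approach of C6 to C11. It reasoned that O7 would then pull H1 away from O1. The forecaster pictured H1 shared between the two oxygens at the transition state. It expected H1-O1 to be stretched well beyond its normal length. It guessed O7-H1 to be slightly longer than that stretched bond, with H1 a little closer to O1.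

For the barrier, the forecaster judged that the electron-poor quinolone ring would activate the aldehyde. It reasoned that the trisubstituted, ketone-derived enamine would be somewhat less nucleophilic, and that the ring oxygen would draw off a little electron density as well. The forecaster thought the push from N9 should remain strong. It weighed these factors and guessed a figure for the barrier.

Now for the calculation. Both energies and geometries stem from a neural network potential, OrbMol v2. Gas-phase electronic energy is meant, counted from the complex of the two partners. Wiberg bond orders come from GFN2-xTB.

The two partners face a 10.2 kcal/mol barrier. The blind guess of 13.0 kcal/mol for the barrier came out 2.8 kcal/mol too high. The step as a whole comes with a reaction energy that comes to -6.1 kcal/mol from one end of the path to the other. Only one starting arrangement and conformer of the partners was followed.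

Next, the carbons that join. The saddle point has C11-C6 of length 2.03 Å in the transition structure, set against a C11-C6 distance of 1.56 Å in the path's last minimum. That new contact shows C11-C6 with a bond order of 0.37 in the transition state. The two enamine bonds show C10-C6 with a bond order of 1.37 and N9-C10 with a bond order of 1.36. On the oxygen side stand O7-C11 with a bond order of 1.47 and O1-C5 with a bond order of 1.24.

Now to the proton. The acid group's bond to it shows an H1-O1 distance of 0.98 Å at the path's start, set against an H1-O1 distance of 1.03 Å at the saddle point. The forecast of 1.18 Å for H1-O1 ended up 0.15 Å too long. The saddle point also has H1-O1 with a bond order of 0.68. Across from it stands O7-H1 with a bond order of 0.15. The bond that H1 makes to the aldehyde oxygen shows O7-H1 measuring 1.48 Å at the saddle, set against an O7-H1 distance of 1.00 Å at the product end of the path. The blind forecast of 1.26 Å for O7-H1 in the transition state came out 0.22 Å too short. The potential approximates ωB97M-V in def2-TZVPD. To match DFT on similar steps, the energy of the saddle point was lowered by three tenths of a kcal/mol. Zero-point energy is not part of the electronic energies, while a hydrogen moves in this step.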